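On both sides of this step the bonds stay exactly as drawn: the ribose sugar with its hydroxyl groups, the pyrrole ring fused to the pyrimidine ring, the methyl group and the fluorophenyl ring all finish as they began. Here is the nucleoside: `[CH3:6]c1ncnc2n([cH:7][c:5]([c:10]12)-[c:8]1[c:2](ccc[cH:3]1)[F:4])[C@@H]1O[C@H](CO)[C@H]([C@H]1O)O`. The sugar hangs from the nitrogen of the pyrrole ring, and C5 of that same ring carries the fluorophenyl ring through the single bond C5-C8. The motion is the passage of two joined aromatic rings through a common plane. Of the four atoms beside the axis, C7 bears a hydrogen, C10 belongs to a fused ring, C3 bears a hydrogen and C2 bears a fluorine. The pyrimidine carbon bonded to C10 holds the methyl group, and H6 is one of its hydrogens, which puts that group on the edge of the pass. The sugar stays well away from the axis and simply rides along. The source of coordinates and energies is a neural network potential, OrbMol v2. The drawing leaves several things open. How far does the aryl ring turn on its way through? Which atoms face each other at the top, and how near do they come? Does the axis itself give way? What does the crossing cost, and do the two ends sit level?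

Take the shape first. The twist about C5-C8 goes from about 50° at the outset to 0° at the top and to about 50° at the finish. At the top C10 faces C3 and C7 faces C2. On the edge where C10 faces C3, the closest contact at the top is H6···H3 at 1.93 Å. Where C7 passes C2, H7···F4 closes to 2.05 Å at the top. C5-C8 passes from 1.47 Å through 1.48 Å at the top to 1.47 Å, and the angle C7-C5-C8 is 125° at the outset, 122° at the top and 125° at the finish. The potential approximates ωB97M-V in def2-TZVPD. The dihedral angle C10-C5-C8-C2 measures -179° at the top. Values are gas-phase electronic energy, measured from the starting form, except where stated. The crossing goes over a saddle point 7.5 kcal/mol above the start in electronic energy and costs 9.0 kcal/mol as the free energy of activation at 298 K (Grimme's treatment of low modes). The barrier comes from one starting conformer. End minus start comes to 0.1 kcal/mol in electronic energy, and the two count as level. In free energy at 298 K, the end minus the start is 0.0 kcal/mol. A second flat form, C10 beside C2, was left out.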